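The dipole `C/[N+:4]([CH2-:6])=[CH:3]/[C:5](C)=[O:2]` meets the alkene `C[C:10](CO)=[CH2:9]`. In the dipole, C3 carries an acetyl group, whose carbonyl carbon is C5 and whose oxygen is O2. C6 is a bare methylene end, and N4 between them carries a methyl group. In the alkene, C9 is a methylene end, and C10 carries a methyl group and a hydroxymethyl group.

Which atoms can join? Two carbon-carbon bonds form in every case, and the ends can pair in two ways. C3 can bond to C10 and C6 to C9: the substituted carbons C3 and C10 then stand bonded in the ring, as in `C/[N+:4]([CH2-:6])=[CH:3]/[C:5](C)=[O:2].C[C:10](CO)=[CH2:9]>>C[N:4]1[CH2:6][CH2:9][C@@:10](C)(CO)[C@H:3]1[C:5](C)=[O:2]`. Or C3 can bond to C9 and C6 to C10: these two carbons then stand apart, as in `C/[N+:4]([CH2-:6])=[CH:3]/[C:5](C)=[O:2].C[C:10](CO)=[CH2:9]>>C[N:4]1[CH2:6][C@:10](C)(CO)[CH2:9][C@@H:3]1[C:5](C)=[O:2]`. Each product is a five-membered ring with one nitrogen.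

Which orientations does each pairing allow? Each has an endo and an exo path, and that gives four: the endo substituted carbons bonded path, the endo substituted carbons apart path, the exo substituted carbons apart path and the exo substituted carbons bonded path. Endo means that the methyl group on the alkene points to the side of the dipole's middle atom, and exo means that it points away from it.

What order of barriers would one expect from the structures? The forecaster reasoned that the pairing of the carbons would be the larger lever. The apart paths would pair C10 with the bare C6 and C3 with the bare C9. The bonded paths would force the acetyl, methyl and hydroxymethyl groups into direct contact at the forming C3-C10 bond. The forecaster judged that this cost would outweigh any electronic gain, and it expected both apart paths to lie below both bonded paths. Within each pairing the forecaster thought that endo would beat exo. In the endo arrangement the hydroxyl of the hydroxymethyl group should come near O2 in a strongly stabilising contact, and the exo arrangement should lose that contact. The forecaster judged that the barriers would rise from the endo substituted carbons apart path through the exo substituted carbons apart path and the endo substituted carbons bonded path to the exo substituted carbons bonded path.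

Unless something else is named, an energy here is an electronic energy at ωB97M-V/def2-TZVP on geometries from B3LYP-D3(BJ)/def2-SVP in the gas phase and a barrier is counted from the separated molecules. On the ranking of the four paths, the blind forecast that the barriers would rise in the order the endo substituted carbons apart path, the exo substituted carbons apart path, the endo substituted carbons bonded path and the exo substituted carbons bonded path does not hold: in rising order of the barrier in electronic energy above the separated molecules at ωB97M-V/def2-TZVP//B3LYP-D3(BJ)/def2-SVP in the gas phase: the endo substituted carbons apart path, 3.5 kcal/mol, and the endo substituted carbons bonded path, 3.6 kcal/mol, about the same; the exo substituted carbons bonded path, 6.3 kcal/mol, and the exo substituted carbons apart path, 6.8 kcal/mol, about the same.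

How close do the two endo paths stand? The barrier in electronic energy above the separated molecules at ωB97M-V/def2-TZVP//B3LYP-D3(BJ)/def2-SVP in the gas phase of the endo substituted carbons bonded path and that of the endo substituted carbons apart path lie 0.1 kcal/mol apart, which counts as about the same. For this pair the endo substituted carbons apart path and the endo substituted carbons bonded path lie too close to name a winner.

And how do the exo paths stand beside them? For the pairing that keeps the substituted carbons apart, the barrier in electronic energy above the separated molecules at ωB97M-V/def2-TZVP//B3LYP-D3(BJ)/def2-SVP in the gas phase of the endo substituted carbons apart path lies 3.3 kcal/mol below that of the exo substituted carbons apart path. Across the two pairings, the barrier in electronic energy above the separated molecules at ωB97M-V/def2-TZVP//B3LYP-D3(BJ)/def2-SVP in the gas phase of the exo substituted carbons bonded path lies 2.8 kcal/mol above that of the endo substituted carbons apart path. The series as a whole spans a range of 3.3 kcal/mol between the lowest and the highest value of the barrier in electronic energy above the separated molecules at ωB97M-V/def2-TZVP//B3LYP-D3(BJ)/def2-SVP in the gas phase in the series.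

What do the paths come to once the ring is closed? In rising order of the reaction energy in electronic energy between the separate, relaxed molecules of the two sides at ωB97M-V/def2-TZVP//B3LYP-D3(BJ)/def2-SVP in the gas phase: the endo substituted carbons apart path, -60.2 kcal/mol; the endo substituted carbons bonded path, -58.0 kcal/mol, and the exo substituted carbons apart path, -58.0 kcal/mol, and the exo substituted carbons bonded path, -57.7 kcal/mol, about the same.

Now the transition states themselves. By bond order is meant the Wiberg bond order in the IAO basis, at B3LYP-D3(BJ)/def2-SVP. With that measure in hand, the transition state is early in all four paths.

How far has each forming bond come? Take the pairing that joins C3 to C10 and C6 to C9. C3-C10 stands at 17% of its change in bond order at the transition state of the endo substituted carbons bonded path, and C6-C9 stands at 46% of its change in bond order. C3-C10 stands at 21% of its change in bond order at the transition state of the exo substituted carbons bonded path, and C6-C9 stands at 43% of its change in bond order. Set side by side within each structure, C6-C9 is further along than C3-C10 at the transition state of the endo substituted carbons bonded path, and C6-C9 is further along than C3-C10 at the transition state of the exo substituted carbons bonded path.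

Now the pairing that joins C3 to C9 and C6 to C10. C3-C9 stands at 25% of its change in bond order at the transition state of the endo substituted carbons apart path, and C6-C10 stands at 40% of its change in bond order. Within that structure C6-C10 is further along than C3-C9 at the transition state of the endo substituted carbons apart path. For the exo partner of this path, C3-C9 stands at 27% of its change in bond order at the transition state of the exo substituted carbons apart path, and C6-C10 stands at 38% of its change in bond order.

How synchronous are the two forming bonds on each path? In rising order of the synchronicity at the transition state: the endo substituted carbons bonded path, 0.53; the exo substituted carbons bonded path, 0.65; the endo substituted carbons apart path, 0.76; the exo substituted carbons apart path, 0.82.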